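Let us see what stands on the board: `CC(C)[C:4](=[O:7])[CH2:9][SiH3:2]>>CC(C)[C:4]([O:7][SiH3:2])=[CH2:9]`. On the left, C4 carries an isopropyl group and a double bond to O7, and its other neighbour is C9, a methylene carbon bearing the silyl group with Si2. On the right, Si2 sits on O7, and C4 and C9 share the double bond. The isopropyl group stays as it is on both sides. So Si2-O7 forms, Si2-C9 breaks, and these are the two bonds we follow.

The step drawn here, read from left to right, is a 1,3-shift of a silyl group from carbon to oxygen.

From the structures one would expect a lone pair on O7 to attack Si2 while Si2-C9 is still largely intact. The forecaster reasoned that silicon would tolerate an expanded coordination sphere, and it pictured a roughly pentacoordinate Si2 bridging C9 and O7 at the transition state. Si2-O7 would then lead, and Si2-C9 would break afterward. The forecaster judged these two changes close enough in time to make one stage with no pause on the way. The transition state should sit roughly midway between the two ends of the path. The forecaster thought the barrier should come from the tight bridged arrangement and from the partial breaking of a silicon-carbon bond.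

Now we turn to the calculation. What follows is electronic energy at B3LYP-D3(BJ)/def2-SVP in the gas phase, with each barrier counted from the minimum at the reactant end of the path, wherever nothing else is named. By bond order is meant the Wiberg bond order in the IAO basis, by charge the IAO charge.

How many stages does the path have? The blind forecast that the path would run in one stage holds: the path has a single stage.

For Si2 with its neighbours O7 and C9, the point at 25% of the stretch of the path in which the bonds change has an electronic energy at B3LYP-D3(BJ)/def2-SVP in the gas phase of 15.4 kcal/mol above the minimum at the reactant end of the path, with 2.24 Å for Si2-O7 (bond order 0.15), 1.97 Å for Si2-C9 (0.81).

Where does the transition state lie? 60% of the stretch of the path in which the bonds change lies before the transition state. The blind forecast that the transition state would be central holds: judged by how far the bond changes have come at the transition state, 55% on average (under 40% early, over 60% late), the transition state is central; the per cent of the stretch says where it lies on the way, which is another measure.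

How high is the saddle point? The climb comes out as a 26.6 kcal/mol barrier above the minimum at the reactant end of the path, in electronic energy at ωB97M-V/def2-TZVP//B3LYP-D3(BJ)/def2-SVP in the gas phase. Beside it stands a 30.7 kcal/mol barrier above the minimum at the reactant end of the path, in electronic energy at B3LYP-D3(BJ)/def2-SVP in the gas phase. The blind forecast of 30.0 kcal/mol for the barrier in electronic energy above the minimum at the reactant end of the path at B3LYP-D3(BJ)/def2-SVP in the gas phase lies 0.7 kcal/mol under the calculated value and counts as a hit.

Do Si2-O7 and Si2-C9 change together or one after the other? Si2-O7 is half changed at 57% of the stretch of the path in which the bonds change, and Si2-C9 is half changed at 58% of that stretch. The blind forecast that Si2-O7 would change before Si2-C9 along the path stays open: the calculation does not settle it.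

Then we come back to Si2, O7 and C9, where the point at 75% of the stretch of the path in which the bonds change has an electronic energy at B3LYP-D3(BJ)/def2-SVP in the gas phase of 25.9 kcal/mol above the minimum at the reactant end of the path, with 1.83 Å for Si2-O7 (bond order 0.61), 2.39 Å for Si2-C9 (0.20). At 75% of that stretch the path is not yet at its end: the energy there lies 32.2 kcal/mol above the minimum at the product end of the path. The calculation gives a reaction energy of -6.3 kcal/mol between the minima at the two ends of the path, in electronic energy at B3LYP-D3(BJ)/def2-SVP in the gas phase.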